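We begin with the bonds, taking the labels from `N[C:1](=O)[CH2:7][NH:9][CH3:3]`. C1-H3 forms, C7-C1 breaks, and C3-H3 breaks. The outcome is two molecules, `[NH+:9](=[CH2:3])[CH2-:7]` and `N[CH:1]=O`.

Let us read the reactant as drawn. C1 is the carbonyl carbon of a primary amide group, and it is bonded to the methylene carbon C7. C7 is bonded to N9, which carries one hydrogen and the methyl carbon C3. H3 is one of the hydrogens on C3. So the hydrogen that C1 takes up sits three atoms along the chain from it, and the reacting atoms C1, C7, N9, C3 and H3 close a ring of five atoms at the transition state.

In the product drawing, N9 bears a formal positive charge and is double-bonded to C3, while C7 bears a formal negative charge. The amide fragment keeps its nitrogen and oxygen and holds the former H3 on C1.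

What do we want to know? Where does H3 sit between C3 and C1 at the saddle point? How stretched is the carbon-carbon bond there? And how do the two breaking bonds compare?

Bond orders (Wiberg, IAO basis) and IAO charges are ours, at B3LYP-D3(BJ)/def2-SVP on the geometries of the RGD1 data set. The saddle point and the energies are that set's own: electronic energies at B3LYP-D3/TZVP in the gas phase, each side as the set optimised it, each molecule on its own. The set assigned the saddle point to this reaction with a trained classifier, and it reports no path followed from it at a DFT level.

For the geometry, the optimised saddle point shows lengths of 1.30 Å for C1-H3 and 2.17 Å for C7-C1 and 1.53 Å for C3-H3 at the transition state. Distances alone are hard to weigh against each other across different kinds of bond, and we turn to the bond orders. On the hydrogen's new partner: C1-H3 stands at 63% of its change in bond order. On the two breaking bonds: at the transition state, C3-H3 and C7-C1 are about equally far along. Their own values say it too: the bond order of C7-C1 at the transition state, 0.37, and that of C3-H3, 0.36, are about the same.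

What happens on the two sides of N9, which stays bonded to both carbons throughout? The calculation finds a bond order of 1.28 for C7-N9 at the transition state and a bond order of 1.24 for C3-N9.

Which side does the whole picture look like? Over the three bonds, on average the three forming and breaking bonds stand at 62% of their change in bond order, and this is a late transition state.

Now the energies. How high is the climb? The computed result is a barrier of 70.1 kcal/mol above the reactant. How do the two sides compare? Between them stands a 53.4 kcal/mol reaction energy. And for the way back, from the two fragments, we have a reverse barrier above the separate products that comes to 16.8 kcal/mol.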